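The part that moves is a carbonyl carbon together with the ring nitrogen attached to it. In `[CH:5]([C:3](=[O:1])[N:6]1[CH2:2]C([CH2:4]1)N1CCN(C(CNc2cc(Cl)c(Cl)cc2O)=O)CC1)=C`, case A, C3 carries O1 and the vinyl carbon C5, and N6 belongs to an azetidine ring whose remaining atoms are C2, C4 and a ring carbon bearing a piperazine. In `O=S(=O)(NC[C@H]1[CH2:10][N:7]([CH2:12]C1)[C:11]([C:8](=[O:13])N1[C@@H](CCC1)CN1CCCC1)=[O:9])/C=C/c1ccc(Cl)s1`, case B, C11 carries O9 and a second carbonyl carbon, C8, which holds O13, and N7 belongs to a pyrrolidine ring.

Each shows a turn about the carbon-nitrogen bond of a tertiary amide.

Both drawings therefore share one arrangement at the axis: a nitrogen with three carbon neighbours, the carbonyl carbon and a pair of ring methylene carbons, C2 and C4 in case A and C10 and C12 in case B.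

Both energies and geometries are those of OrbMol v2 (a neural network potential).

The surroundings of the axis differ in three ways. The ring around the nitrogen is an azetidine in case A and a pyrrolidine in case B. The carbonyl carbon has a vinyl neighbour in case A and a carbonyl neighbour in case B. In case B the ring carbons flanking N7 are also distinct: C10 is bonded to the ring carbon carrying the sulfonamide side chain, whereas C12 lies one atom farther from it.

The scale is gas-phase electronic energy, from the starting minimum.

The rotation in the azetidine amide crosses a saddle point 12.9 kcal/mol above the start for case A.

Each barrier comes from one starting conformer only.

C3-N6 of case A moves from 1.36 Å through 1.44 Å at the top of the barrier to 1.36 Å. C5-C3 of case A turns as well on the way. C2 and C4 of case A trade places: C2 is on the side of O1 in the starting form, C4 in the final form. The drawing makes C2 and C4 of case A equivalent: the two ends differ only in how the rest is folded. The end minus the start of case A is 0.3 kcal/mol, too little to call one the lower.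

The potential was trained to match ωB97M-V with def2-TZVPD.

The rotation in the pyrrolidine amide passes through a saddle point 18.1 kcal/mol above the start for case B. At the top of the barrier C11-N7 of case B comes to 1.42 Å; it is 1.35 Å in the starting form and 1.35 Å in the final form. C11-O9 of case B is 1.22 Å in the starting form, 1.20 Å at the top of the barrier and 1.22 Å in the final form. At the top of the barrier the angle sum at N7 of case B comes to about 335°; it is 355° in the starting form and 353° in the final form. The torsion O9-C11-N7-C12 of case B is about 180° in the starting form, 50° at the top of the barrier and about 20° in the final form. At the top of the barrier the dihedral angle O9-C11-N7-C10 of case B comes to -70°; it is about -25° in the starting form and about 170° in the final form. At the top of the barrier C10 and C12 of case B straddle the carbonyl plane and lean toward O9. C11-C8 of case B turns as well on the way. At the top of the barrier the tilt about C11-C8, counted from flat, of case B comes to about 85°; it is about 55° in the starting form and about 80° in the final form. The side of O9 of case B is held by C10 in the starting form and by C12 in the final form.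

A single transition state was located in each molecule, and more may exist.

The end minus the start of case B comes to 0.5 kcal/mol, and the two count as level.

From case A to case B the barrier goes up by 5.2 kcal/mol.

Beyond the azetidine, case A continues through its piperazine to an aminoacetyl chain and a dichlorinated hydroxyphenyl ring. Case B bears a chlorothiophene joined through an alkene to its sulfonyl group, and the nitrogen on C8 belongs to another pyrrolidine, whose side chain ends in a further pyrrolidine ring.

These molecules differ in more than the groups beside the axis.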